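Take the step as drawn: `O(C)c1c(OC)cc(cc1OC)-c1c(c(C)c(n1-c1[c:2]c(c(cc1)OC)OC[CH:4]=[CH2:1])C)C>>c1(c2OC[C@@H:4]([c:2]2c(cc1)-n1c(C)c(C)c(C)c1-c1cc(c(OC)c(OC)c1)OC)[CH2:1])OC`. What sits on the reacting atoms? C2 is a carbon of the aryl ring and carries the radical; it stands between the ring carbon bearing the allyloxy oxygen and the ring carbon bearing the pyrrole nitrogen. C4 is the inner carbon of the allyl double bond, joined to the oxymethylene carbon, and C1 is its terminal methylene carbon. What has to change? C4-C2 forms, C1-C4 drops to a single bond, and no bond is drawn as breaking. The new ring holds five atoms: C2, the neighbouring ring carbon, the oxygen, the oxymethylene carbon and C4. In the product the radical stands on C1, a methylene group attached to C4. In kind, the step is an attack of an aryl radical on an allyl group that closes a five-membered ring.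

A careful reader now has to ask what the drawing leaves open. How close are C4 and C2 at the transition state, and what has happened to the double bond there? The transition state has C4-C2 of length 2.34 Å at the saddle, with C1-C4 measuring 1.34 Å in the transition structure. What scale do these distances belong on? The double bond of the reactant appears with a C1-C4 distance of 1.32 Å at the path's reactant end. The two lengths on the other side are C1-C4 measuring 1.49 Å in the path's last minimum and C4-C2 measuring 1.52 Å at the path's product end.

How high is the barrier, and what energy separates the two sides? Any answer needs its convention: the measure is gas-phase free energy (298 K and 1 atm, low modes after Grimme), from the path's first minimum. Both geometries and energies were taken from OrbMol v2, which is a neural network potential. For the ring closure, the computation returns a 3.3 kcal/mol barrier. The same calculation assigns the step a reaction energy that comes to -34.6 kcal/mol from start to end of the path. A single initial conformer underlies the barrier. The potential approximates ωB97M-V in def2-TZVPD.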